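In `O=[N+]([O-])c1ccc([C:7]#[N+:8][N-:9][C:4](c2ccccc2)=[O:6])cc1>>O=[N+]([O-])c1ccc(-[c:7]2[o:6][c:4](-c3ccccc3)[n:9][n:8]2)cc1`, one bond has to be made, C7-O6, and none is drawn as broken outright. On the left, C7 is triply bonded to N8, N8 bears a positive formal charge, N9 bears a negative one, and C4 is doubly bonded to O6. C7 carries the nitrophenyl group and C4 the phenyl group. The new bond closes a ring through C7, N8, N9, C4 and O6, while C7-N8, N9-C4 and C4-O6 remain as ring bonds, drawn differently on the two sides. The product carries a five-membered ring, with both aryl groups still attached.

The step drawn here, read from left to right, is a ring closure of an N-acyl nitrile imine to a 1,3,4-oxadiazole.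

How high is the barrier to this closure? And what becomes of that number when the kind of energy, the level or the medium is changed?

Energies are given in electronic energy at ωB97M-V/def2-TZVP//B3LYP-D3(BJ)/def2-SVP in the gas phase, unless something else is named, and a barrier is counted from the reactant at its lowest located minimum. On that footing, the saddle point stands at a 4.7 kcal/mol barrier in electronic energy above the reactant at its lowest located minimum at ωB97M-V/def2-TZVP//B3LYP-D3(BJ)/def2-SVP in the gas phase. Zero-point energy brings the next entry, a 4.3 kcal/mol barrier in electronic energy with zero-point energy above the reactant at its lowest located minimum at ωB97M-V/def2-TZVP//B3LYP-D3(BJ)/def2-SVP in the gas phase. The enthalpy counterpart is a 3.7 kcal/mol barrier in enthalpy above the reactant at its lowest located minimum at ωB97M-V/def2-TZVP//B3LYP-D3(BJ)/def2-SVP in the gas phase.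

The free energy of activation is the difference in Gibbs free energy between the saddle point and the reactant, the quantity that enters the rate constant of transition state theory. For this closure, the calculation arrives at a 5.7 kcal/mol barrier in free energy (harmonic, 1 atm) above the reactant at its lowest located minimum at ωB97M-V/def2-TZVP//B3LYP-D3(BJ)/def2-SVP in the gas phase. The treatment of the low modes then gives a 5.2 kcal/mol barrier in free energy (low modes after Grimme, 1 atm) above the reactant at its lowest located minimum at ωB97M-V/def2-TZVP//B3LYP-D3(BJ)/def2-SVP in the gas phase. The standard state is the remaining choice, and the harmonic route now yields a 5.7 kcal/mol barrier in free energy (harmonic, 1 M) above the reactant at its lowest located minimum at ωB97M-V/def2-TZVP//B3LYP-D3(BJ)/def2-SVP in the gas phase. Its low-mode partner is a 5.2 kcal/mol barrier in free energy (low modes after Grimme, 1 M) above the reactant at its lowest located minimum at ωB97M-V/def2-TZVP//B3LYP-D3(BJ)/def2-SVP in the gas phase.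

The method can be exchanged while the structures stay untouched. Side by side, keeping the structures of the saddle point and of the minima on both sides as B3LYP-D3(BJ)/def2-SVP gave them, the barrier in electronic energy above the reactant at its lowest located minimum in the gas phase is 6.1 kcal/mol at B3LYP-D3(BJ)/def2-SVP, 6.6 kcal/mol at PBE0-D3(BJ)/def2-SVP, 6.2 kcal/mol at ωB97X-D/6-311+G(d,p) and 4.7 kcal/mol at ωB97M-V/def2-TZVP. Each level can also be set against the one that produced the geometries. For the first comparison, going from B3LYP-D3(BJ)/def2-SVP to PBE0-D3(BJ)/def2-SVP//B3LYP-D3(BJ)/def2-SVP, in electronic energy in the gas phase, moves the barrier, counted from the reactant at its lowest located minimum, by 0.4 kcal/mol, which counts as about the same. For the second, going from B3LYP-D3(BJ)/def2-SVP to ωB97X-D/6-311+G(d,p)//B3LYP-D3(BJ)/def2-SVP, in electronic energy in the gas phase, moves the barrier, counted from the reactant at its lowest located minimum, by 0.0 kcal/mol, which counts as about the same.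

Two solvents, each in two continuum models, remain to be tried. With the first solvent, going from the gas phase to a conductor-like polarizable continuum model of acetonitrile at B3LYP-D3(BJ)/def2-SVP, in electronic energy, raises the barrier, counted from the reactant at its lowest located minimum, by 1.8 kcal/mol. Its second model offers a further answer: going from the gas phase to the SMD (solvation model based on density) continuum model of acetonitrile at B3LYP-D3(BJ)/def2-SVP, in electronic energy, raises the barrier, counted from the reactant at its lowest located minimum, by 2.0 kcal/mol. Turning to the other solvent, going from the gas phase to a conductor-like polarizable continuum model of toluene at B3LYP-D3(BJ)/def2-SVP, in electronic energy, moves the barrier, counted from the reactant at its lowest located minimum, by 0.9 kcal/mol, which counts as about the same. Its second model completes the set: going from the gas phase to the SMD (solvation model based on density) continuum model of toluene at B3LYP-D3(BJ)/def2-SVP, in electronic energy, raises the barrier, counted from the reactant at its lowest located minimum, by 1.6 kcal/mol.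

Where does the closure lead? The step has a reaction energy of -33.1 kcal/mol in electronic energy between the minima at the two ends of the path at B3LYP-D3(BJ)/def2-SVP in the gas phase. It shows a reaction energy of -42.4 kcal/mol in electronic energy between the minima at the two ends of the path at ωB97M-V/def2-TZVP//B3LYP-D3(BJ)/def2-SVP in the gas phase.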